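Reaction as drawn: `c1(c(c(N(C[CH:5]=[CH2:3])C(=O)c2ccc(Br)o2)[c:7]cc1)N1CCN(C)CC1)Cl>>O=C(N1c2[c:7](ccc(Cl)c2N2CCN(C)CC2)[CH2:3][CH:5]C1)c1ccc(Br)o1`. C7 is the benzene ring carbon with the open valence, and it carries no hydrogen. One neighbour of C7 is a ring hydrogen-bearing carbon; the other is the ring carbon bearing the amide nitrogen. Next to that carbon sits the one bearing the methylpiperazine ring, and chlorine stands on the carbon beyond. The amide nitrogen also carries a carbonyl group attached to a bromofuran ring, plus the allyl group. In the allyl group, C5 is the internal alkene carbon, bonded to the methylene on nitrogen, and C3 is the terminal methylene.

This is a six-membered ring closure by an aryl radical on an allyl group.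

The new ring runs through C7, the carbon bearing nitrogen, the nitrogen, the methylene, C5 and C3. C3-C7 is the one new bond. C3-C5 becomes single, and in the product the open valence sits on C5.

What to ask: how far apart are C3 and C7 in the transition state, and how much has the alkene bond stretched there? For comparison, the reactant has a C3-C5 separation of 1.32 Å at the path's reactant end. The transition state has C3-C7 at 2.35 Å at the transition state, alongside a C3-C5 distance of 1.34 Å at the saddle point. The product has C3-C7 of length 1.51 Å in the path's last minimum, alongside a C3-C5 distance of 1.49 Å at the product end.

Now the energy: how high does the barrier lie, and where does the step finish? For these numbers, barriers count from the minimum on the reactant side, as gas-phase electronic energy. Behind both geometries and energies stands a neural network potential named OrbMol v2. The calculation puts the step at a 4.1 kcal/mol barrier. The closure comes with a reaction energy of -39.8 kcal/mol, between the path's two minima. The path was followed from a single initial conformer. The potential mimics ωB97M-V/def2-TZVPD.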